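Problem. Take the reaction `CC[NH:4][C:3](=O)[O:5][CH3:7]>>CC[NH:4][CH3:7].O=[C:3]=[O:5]`, in which the reactant `CC[NH:4][C:3](=O)[O:5][CH3:7]` gives `CC[NH:4][CH3:7]` and `O=[C:3]=[O:5]`. How high is the barrier, and what are the distances N4-C7, O5-C7 and N4-C3 at the transition state?

Bond orders (Wiberg, IAO basis) and IAO charges are ours, at B3LYP-D3(BJ)/def2-SVP on the geometries of the data set of Grambow, Pattanaik and Green, as is any energy named at that level. The saddle point and the energies at ωB97X-D3/def2-TZVP are that set's own: electronic energies in the gas phase, each side as the set optimised it, the molecules of a side together as one complex. The set checked that the motion of the imaginary mode fits the bonds that change, and it reports no path followed down from the saddle point.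

Solution. What has to be known about the bonds? In the reactant, C3 is bonded to N4 and to O5, and O5 bears the methyl carbon C7. In the products, C7 is bonded to N4, and C3 and O5 belong to the carbon dioxide molecule. N4-C7 forms, O5-C7 breaks and N4-C3 breaks. The reacting atoms N4, C3, O5 and C7 make a ring of four atoms at the saddle point.

What would one say about the cost without a computer? The forecaster reasoned that a methyl carbon handed from oxygen to nitrogen inside so small a ring would have an unfavourable angle at C7. It reasoned that giving up the carbamate bond N4-C3 while stretching two bonds at once should add to the cost. The forecaster thought that the nitrogen lone pair would help as an internal nucleophile toward C7. It expected the strong bonds of carbon dioxide to do nothing much for the barrier.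

How high is the climb? The calculation gives a barrier of 79.7 kcal/mol above the reactant. On the barrier: the blind forecast of 58.0 kcal/mol for the barrier lies 21.7 kcal/mol under the calculated value. What lies on the other side? The calculation gives a -1.9 kcal/mol reaction energy. For the way back it gives a reverse barrier of 81.6 kcal/mol above the products' complex.

Where do the atoms stand at the saddle point? The forecaster expected O5-C7 to be stretched considerably. It expected N4-C3 to be clearly stretched too, with the methyl transfer further advanced. The calculated saddle point shows 2.08 Å for N4-C7 and 2.01 Å for O5-C7 and 1.47 Å for N4-C3 at the transition state. On the oxygen-methyl distance: the forecast of 2.00 Å for O5-C7 is 0.01 Å shorter than the calculated value and counts as a hit. On the nitrogen-carbonyl distance: the forecast of 1.80 Å for N4-C3 is 0.33 Å longer than the calculated value. How much bonding remains in each? In bond orders, the bond order of O5-C7 at the transition state, 0.42, is smaller than that of N4-C3, 0.87. On these two breaking bonds: at the transition state, N4-C3 is less advanced than O5-C7.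

Answer: a barrier of 79.7 kcal/mol above the reactant at ωB97X-D3/def2-TZVP; N4-C7 at 2.08 Å and O5-C7 at 2.01 Å and N4-C3 at 1.47 Å at the transition state.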